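Notes on the carboxyl shift in `C[C@@H:2](O[C:1](=[O:4])O)[C:5](=O)O`, starting from what sits where. C2 is the secondary carbon of the lactate part. It carries a methyl group, a hydrogen, the carboxyl carbon C5 and an ether oxygen. That ether oxygen leads on to C1, the carbonate carbon, which also bears a hydroxyl group and the doubly bonded oxygen O4. C5 has its own carbonyl oxygen and hydroxyl group.

The labelled reaction is `C[C@@H:2](O[C:1](O)=[O:4])[C:5](=O)O>>C[C@H:2]1O[C@@:1]1(O)[O:4][C:5](=O)O`. C2-C5 breaks. C5-O4 forms, and so does C2-C1. C1-O4 drops to a single bond. In the product `C[C@H:2]1O[C@@:1]1(O)[O:4][C:5](=O)O`, C2, the ether oxygen and C1 make a ring of three atoms, and the migrated carboxyl group hangs from O4. Nothing leaves the molecule. At the transition state the reacting atoms C1, C2, C5 and O4 form a ring of four atoms.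

What would one expect from the drawings alone? The forecaster reasoned that cutting the carbon-carbon bond to a carboxyl group, closing a small ring and making the carbonate carbon tetrahedral would all be costly, so it expected a very large barrier. The forecaster judged the product to be much above the reactant in energy, so the transition state should come late. The forecaster argued that C2-C1 would have to develop first, because only with C2 anchored to C1 could C5 let go and swing onto O4. It reasoned from this asymmetry that the path would show two phases, with ring closure expected in the opening one and the carboxyl group expected to find O4 afterwards.

Now along the path. Two conventions to fix: unless something else is named, an energy here is an electronic energy at B3LYP-D3(BJ)/def2-SVP in the gas phase, and a barrier is counted from the minimum at the reactant end of the path. Also, charges are IAO charges and bond orders are Wiberg bond orders in the IAO basis.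

The place to look in the middle of the stretch is the four-atom ring, with C5 sitting between its old partner and its new one: at 51% of the stretch of the path in which the bonds change the electronic energy at B3LYP-D3(BJ)/def2-SVP in the gas phase is 94.2 kcal/mol above the minimum at the reactant end of the path, with C2-C1 at 1.98 Å (bond order 0.19), C5-O4 at 1.50 Å (0.68), C2-C5 at 2.11 Å (0.42). Where is the top from here? In the calculation, the transition state lies at 56% of the stretch of the path in which the bonds change. On the position, the blind forecast that the transition state would be late does not hold: judged by how far the bond changes have come, the transition state is central.

How high is that top? The path itself has a barrier in electronic energy above the minimum at the reactant end of the path at B3LYP-D3(BJ)/def2-SVP in the gas phase that comes to 95.8 kcal/mol. A single-point check on the same geometries yields a barrier in electronic energy above the minimum at the reactant end of the path at ωB97M-V/def2-TZVP//B3LYP-D3(BJ)/def2-SVP in the gas phase that comes to 95.0 kcal/mol. The blind forecast of 65.0 kcal/mol for the barrier in electronic energy above the minimum at the reactant end of the path at B3LYP-D3(BJ)/def2-SVP in the gas phase lies 30.8 kcal/mol under the calculated value.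

Which bond moves when? Two markers help: C5-O4 reaches half of its change at 41% of the stretch of the path in which the bonds change, and C2-C1 reaches half of its change at 63% of that stretch. Now the sequence. The blind forecast that C2-C1 would change before C5-O4 along the path does not hold: along the path C2-C1 lags behind C5-O4. As for the outline of the path, the forecast that the path would run in two stages does not hold: along the path the bonds change in one stage.

What remains is the product end, where the thing to check is the small ring and the distance of C5 from C2: at 99% of the stretch of the path in which the bonds change the electronic energy at B3LYP-D3(BJ)/def2-SVP in the gas phase is 61.6 kcal/mol above the minimum at the reactant end of the path, with C2-C1 at 1.55 Å (bond order 0.89), C5-O4 at 1.36 Å (0.97), C2-C5 at 2.61 Å (0.01).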